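`[Cl:2][C:7][Cl:3].COC(=O)OC(C)(C)[C:8]#[CH:6]>>COC(=O)OC(C)(C)[C:8]1=[CH:6][C:7]1([Cl:2])[Cl:3]`

`[Cl:2][C:7][Cl:3].CC(C)(c1cc(F)cc(F)c1)[C:8]#[CH:6]>>CC(C)(c1cc(F)cc(F)c1)[C:8]1=[CH:6][C:7]1([Cl:2])[Cl:3]`

The pair shown is made of two reactions of a single class: each time, from left to right as drawn, an addition of a singlet carbene to an alkyne (a cyclopropene forms).

The single change between the two structures is one group: the methoxycarbonyloxy member carries a methoxycarbonyloxy group where the 3,5-difluorophenyl member carries a 3,5-difluorophenyl group. On the left-hand side of each reaction stand two separate molecules. One is the carbene, whose carbon C7 bears the chlorine atoms Cl2 and Cl3. The other is a terminal alkyne, with C6 as its end carbon, the one that carries hydrogen, and C8 as its inner carbon. The right-hand side of each reaction is a single molecule built on a three-membered ring. The ring atoms are C6, C7 and C8. Two bonds form, C7-C6 and C7-C8, and the left-hand side has neither of them. C6-C8 is a triple bond on the left-hand side and a double bond on the right-hand side. The changed group stands on a carbon that also bears two methyl groups and is bonded to C8. The methoxycarbonyloxy group is attached to that carbon through an oxygen atom, the 3,5-difluorophenyl group through a ring carbon. That carbon has no bond that changes, so the group sits on a neighbour of C8 and on none of the atoms C6, C7 and C8. On the right-hand side it has the same place, with C8 now a ring atom.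

Which member has the lower, that is the more negative, reaction energy is said only for differences above 1.0 kcal/mol; the same structures, optimised at B3LYP-D3(BJ)/def2-SVP, are used for both kinds of energy, and the harmonic frequencies come from that level; either member's reaction energy is a difference between the separate, relaxed molecules of the two sides: right-hand side less left-hand side; the reaction energies compared come from the single level B3LYP-D3(BJ)/def2-SVP, for the gas phase; the zero-point-corrected energy of a molecule is its electronic energy together with what its harmonic vibrations hold at absolute zero.

In electronic energy, -75.6 kcal/mol is computed as the reaction energy of the methoxycarbonyloxy member, -74.3 kcal/mol as that of the 3,5-difluorophenyl member; the difference comes to 1.3 kcal/mol, and the lower value belongs to the methoxycarbonyloxy member.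

The methoxycarbonyloxy member's reaction energy in the zero-point-corrected energy amounts to -71.9 kcal/mol, the 3,5-difluorophenyl member's to -70.6 kcal/mol; the methoxycarbonyloxy member's reaction energy is the lower of the two, by 1.3 kcal/mol.

Run the 3,5-difluorophenyl member's reaction forwards and the methoxycarbonyloxy member's backwards, on paper: the energy of that exchange is the 3,5-difluorophenyl member's reaction energy less the methoxycarbonyloxy member's.

Between electronic energy and the zero-point-corrected energy the shifts in reaction energy are +3.7 kcal/mol for the methoxycarbonyloxy member, +3.7 kcal/mol for the 3,5-difluorophenyl member; the difference is +1.3 kcal/mol both times: unchanged to the tenth.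

In this class, where 249 pairs of 147 reactions are counted, a pair's difference changes by a median of 0.1 kcal/mol, against 3.7 kcal/mol for a reaction energy alone, both as sizes; in eight pairs out of ten the change is 0.2 kcal/mol or less; for the 101 pairs that can be ranked in electronic energy, the ranking in the zero-point-corrected energy is the same in 96, reversed in none and too close to call in 5; this pair is one of the pairs counted for the class.

Given a further pair from this class, estimate the difference in the zero-point-corrected energy by the one in electronic energy; eight times out of ten the two lie within 0.2 kcal/mol; the lower member stays the lower in 96 of 101 pairs that can be ranked; for a single reaction energy the median shift is 3.7 kcal/mol: at least twice a difference's 0.1 kcal/mol; the counts compare one setting with the other and give no verdict on the harmonic treatment.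

The rule holds exactly here: the difference is the same to the tenth at both settings; the methoxycarbonyloxy member stays the lower member, in electronic energy and in the zero-point-corrected energy.

How often such an estimate holds was counted on some computed cases of the class; for further cases it may hold less often.

B3LYP-D3(BJ)/def2-SVP puts the electronic reaction energies too low: on the same geometries ωB97M-V/def2-TZVP gives -69.2 kcal/mol for the methoxycarbonyloxy member and -68.1 kcal/mol for the 3,5-difluorophenyl member.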